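I start with the drawing: `C[C:5]([CH3:3])=[CH:4]/[CH:9]=[N:6]/c1cccc(Br)c1>>C[C:5](=[CH2:3])/[CH:4]=[CH:9]\[NH:6]c1cccc(Br)c1`. C5 carries two methyl groups. One of them is C3, and it holds H3. C4 links C5 to C9. C9 is the imine carbon, double-bonded to N6. N6 carries an aryl ring with bromine meta to the nitrogen. I read the changes off both sides. H3-C3 breaks. H3-N6 forms. C3-C5 rises to a double bond and C5-C4 drops to a single bond. C4-C9 rises to a double bond and C9-N6 drops to a single bond.

The step drawn here, read from left to right, is a [1,5] sigmatropic shift of hydrogen from a methyl group, cis to the imine carbon and facing the lone pair of nitrogen, to the nitrogen of a 1-azadiene, giving a dienamine.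

What should such a step cost? The forecaster reasoned that hydrogen shifts between carbon ends would be demanding. It reasoned that nitrogen as the receiving end would help, that its new bond to hydrogen would be strong and form early. It thought the bromine on the aryl group would make nitrogen less basic and raise the barrier slightly. It concluded that the barrier would stay noticeably under the all-carbon case. The forecaster reasoned that the product would trade the imine for a conjugated dienamine. It argued that the strong carbon-nitrogen double bond would favour the imine side. It expected the wider conjugation to pay back part of that. It concluded that the step would run uphill.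

Now I need a height. Unless the sentence names something else, read every energy as electronic energy at ωB97M-V/def2-TZVP on geometries from B3LYP-D3(BJ)/def2-SVP in the gas phase and every barrier as measured from the reactant at its lowest located minimum. The calculation gives a 30.8 kcal/mol barrier in electronic energy above the reactant at its lowest located minimum at ωB97M-V/def2-TZVP//B3LYP-D3(BJ)/def2-SVP in the gas phase. As for this saddle point, the blind forecast of 33.0 kcal/mol for the barrier in electronic energy above the reactant at its lowest located minimum at ωB97M-V/def2-TZVP//B3LYP-D3(BJ)/def2-SVP in the gas phase proved 2.2 kcal/mol too high.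

I commit to that as my start and change the kind of energy. With zero-point energy I get a 28.0 kcal/mol barrier in electronic energy with zero-point energy above the reactant at its lowest located minimum at ωB97M-V/def2-TZVP//B3LYP-D3(BJ)/def2-SVP in the gas phase. Enthalpy then gives a 27.4 kcal/mol barrier in enthalpy above the reactant at its lowest located minimum at ωB97M-V/def2-TZVP//B3LYP-D3(BJ)/def2-SVP in the gas phase. Free energy brings a 28.7 kcal/mol barrier in free energy (harmonic, 1 atm) above the reactant at its lowest located minimum at ωB97M-V/def2-TZVP//B3LYP-D3(BJ)/def2-SVP in the gas phase. With low modes after Grimme I get a 28.6 kcal/mol barrier in free energy (low modes after Grimme, 1 atm) above the reactant at its lowest located minimum at ωB97M-V/def2-TZVP//B3LYP-D3(BJ)/def2-SVP in the gas phase.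

The standard state of a dissolved species is the reference concentration at which its free energy is counted. Changing that state, I get a 28.7 kcal/mol barrier in free energy (harmonic, 1 M) above the reactant at its lowest located minimum at ωB97M-V/def2-TZVP//B3LYP-D3(BJ)/def2-SVP in the gas phase. The low-mode treatment there gives a 28.6 kcal/mol barrier in free energy (low modes after Grimme, 1 M) above the reactant at its lowest located minimum at ωB97M-V/def2-TZVP//B3LYP-D3(BJ)/def2-SVP in the gas phase.

Next I keep the geometries and change the level. The barrier in electronic energy above the reactant at its lowest located minimum in the gas phase, always with the saddle point and the minima on both sides as optimised at B3LYP-D3(BJ)/def2-SVP, comes to 26.4 kcal/mol at B3LYP-D3(BJ)/def2-SVP, 32.1 kcal/mol at B3LYP/6-31G(d), 29.1 kcal/mol at B3LYP-D3(BJ)/def2-TZVP, 30.3 kcal/mol at ωB97X-D/def2-TZVP and 30.8 kcal/mol at ωB97M-V/def2-TZVP. Now I take each shift in turn. With B3LYP-D3(BJ)/def2-SVP as the reference, B3LYP/6-31G(d)//B3LYP-D3(BJ)/def2-SVP gives a barrier, counted from the reactant at its lowest located minimum, that is 5.7 kcal/mol higher, in electronic energy in the gas phase. Next, with B3LYP-D3(BJ)/def2-SVP as the reference, B3LYP-D3(BJ)/def2-TZVP//B3LYP-D3(BJ)/def2-SVP gives a barrier, counted from the reactant at its lowest located minimum, that is 2.7 kcal/mol higher, in electronic energy in the gas phase. Then, with B3LYP-D3(BJ)/def2-SVP as the reference, ωB97X-D/def2-TZVP//B3LYP-D3(BJ)/def2-SVP gives a barrier, counted from the reactant at its lowest located minimum, that is 3.9 kcal/mol higher, in electronic energy in the gas phase.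

Continuum solvent comes last. Going from the gas phase to a conductor-like polarizable continuum model of acetonitrile at B3LYP-D3(BJ)/def2-SVP, in electronic energy, raises the barrier, counted from the reactant at its lowest located minimum, by 1.6 kcal/mol. Next, going from the gas phase to the SMD (solvation model based on density) continuum model of acetonitrile at B3LYP-D3(BJ)/def2-SVP, in electronic energy, raises the barrier, counted from the reactant at its lowest located minimum, by 1.4 kcal/mol. Then, going from the gas phase to a conductor-like polarizable continuum model of toluene at B3LYP-D3(BJ)/def2-SVP, in electronic energy, moves the barrier, counted from the reactant at its lowest located minimum, by 0.8 kcal/mol: the two values count as about the same. Finally, going from the gas phase to the SMD (solvation model based on density) continuum model of toluene at B3LYP-D3(BJ)/def2-SVP, in electronic energy, moves the barrier, counted from the reactant at its lowest located minimum, by 0.4 kcal/mol: the two values count as about the same.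

Where does the step lead? The path ends with a 1.6 kcal/mol reaction energy in electronic energy between the minima at the two ends of the path at B3LYP-D3(BJ)/def2-SVP in the gas phase. I also find a 2.3 kcal/mol reaction energy in electronic energy between the minima at the two ends of the path at ωB97M-V/def2-TZVP//B3LYP-D3(BJ)/def2-SVP in the gas phase. The calculation adds a 4.2 kcal/mol reaction energy in electronic energy between the reactant and the product, each at its lowest located minimum at ωB97M-V/def2-TZVP//B3LYP-D3(BJ)/def2-SVP in the gas phase. The blind forecast of 4.0 kcal/mol for the reaction energy in electronic energy between the reactant and the product, each at its lowest located minimum at ωB97M-V/def2-TZVP//B3LYP-D3(BJ)/def2-SVP in the gas phase proved 0.2 kcal/mol too low, which counts as a hit.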